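Notes to self, starting from the groups at the reacting atoms as drawn: `CCC(=O)[C:2]#[N+:3][S-:4].CC(C)(C)[C:6]#[CH:5]>>CCC(=O)[c:2]1[n:3][s:4][cH:5][c:6]1C(C)(C)C`. The step drawn here, read from left to right, is a 1,3-dipolar cycloaddition of a nitrile sulfide to an alkyne. In `CCC(=O)[C:2]#[N+:3][S-:4]`, C2 carries the ketone carbonyl, whose far side is an ethyl group, and C2 is triply bonded to N3. N3 has the formal plus charge and S4 the formal minus, and S4 has N3 as its only neighbour. `[CH:5]#[C:6]C(C)(C)C` is a terminal alkyne: C5 holds its one hydrogen, C6 holds the tert-butyl group, and these two carbons are triply bonded to each other. Two bonds form: C2-C6 and S4-C5. In the product `CCC(=O)[c:2]1[n:3][s:4][cH:5][c:6]1C(C)(C)C`, an isothiazole, they close a five-membered ring, the ketone and the tert-butyl group stand on neighbouring ring carbons, and the formal charges are gone. C2-N3 and C6-C5, both triple as drawn in the reactants, are ring bonds there. Nothing was optimised in a solvent model: the gas-phase geometries are kept, and the energy in such a model is computed on them as they are; barriers are told in electronic energy, at B3LYP-D3(BJ)/def2-SVP; a barrier is counted from the separated molecules. For this step the calculation gives a barrier of 8.5 kcal/mol in the gas phase and of 11.5 kcal/mol in a conductor-like polarizable continuum model of acetonitrile: the change of medium shifts the barrier by +3.0 kcal/mol. Taking the 413 counted steps of the class together, the median shift of the barrier is +2.5 kcal/mol; eight of ten lie between +1.9 kcal/mol and +3.8 kcal/mol; this step is one of the counted; it lies within that span. If a further step of this class is in question, the barrier in the gas phase plus 2.5 kcal/mol serves as the estimate of the one in the conductor-like model of acetonitrile, plus or minus 1.3 kcal/mol, the farthest that the span runs from its median; no error of a continuum model is in that margin, only the spread of the shift; at 1.3 kcal/mol the margin is over half of the median's 2.5 kcal/mol: the rule says which way the barrier shifts rather than how far. Taking this step as the case, 8.5 kcal/mol plus 2.5 kcal/mol is 11.0 kcal/mol; computed in the conductor-like model of acetonitrile, the barrier is 11.5 kcal/mol, a distance of 0.5 kcal/mol, inside the margin; with nothing added the gap would be 3.0 kcal/mol.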